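The question is which bonds change in the following step and how high its barrier is: `C[N+:5](=[CH2:4])[N-:3]C(=O)C(F)(F)F.Br[C:8]#[CH:2]>>C[N:5]1[CH2:4][C:8](Br)=[CH:2][N:3]1C(=O)C(F)(F)F`.

Two bonds have to be made: C4-C8 forms and N3-C2 forms. No bond breaks outright, but two change their order: C4-N5 drops to a single bond, and C8-C2, a triple bond in the reactant, becomes a double bond in the product.

One partner, `[CH2:4]=[N+:5](C)[N-:3]C(=O)C(F)(F)F`, offers a chain of three atoms, C4, N5 and N3. C4 is a methylene end, double-bonded to N5. N5 carries a methyl group and a formal positive charge. N3 carries a formal negative charge and the trifluoroacetyl group, and it is singly bonded to N5. The other partner, `[CH:2]#[C:8]Br`, is bromoacetylene: C8 bears the bromine and C2 bears the hydrogen. The two ends of the chain, C4 and N3, meet the two ends of the triple bond, so a ring closes. The pairing can be read off the product as drawn: C4 is joined to the bromine-bearing C8, and N3 is joined to C2, the carbon that carries the hydrogen.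

Now each atom in turn, as drawn. C4 starts with two hydrogens and a double bond to N5, and it ends as a ring methylene with single bonds to N5 and C8. C8 keeps its bromine and ends with a single bond to C4 and a double bond to C2. C2 keeps its hydrogen and ends with a double bond to C8 and a single bond to N3. N3 starts with two neighbours, N5 and the carbonyl carbon of the trifluoroacetyl group, and ends with three, C2 being the new one. N5 has three neighbours on both sides of the arrow.

The product, `C[N:5]1[CH2:4][C:8](Br)=[CH:2][N:3]1C(=O)C(F)(F)F`, is a five-membered ring of N5, C4, C8, C2 and N3, closed by the nitrogen-nitrogen bond that the chain already had. Both formal charges are gone in it. The methyl group, the trifluoroacetyl group and the bromine stay on their atoms.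

No structure was relaxed in a solvent: each number there rests on single points at the gas-phase geometries and is set against the gas phase; energies are electronic, at B3LYP-D3(BJ)/def2-SVP, the barrier counted from the complex of the two partners; 0.5 kcal/mol or less counts as about the same. For the addition of C4 and N3 to the triple bond, the calculation gives a barrier of 10.1 kcal/mol in the gas phase. In acetonitrile the conductor-like model raises the barrier by 2.3 kcal/mol and SMD raises it by 1.7 kcal/mol. In toluene the conductor-like model raises the barrier by 1.2 kcal/mol and SMD raises it by 0.5 kcal/mol: the second counts as about the same as in the gas phase. Of the two solvents in the conductor-like model, acetonitrile gives the higher barrier, by 1.1 kcal/mol. The charges are IAO charges. The labelled atoms are C4, N5 and N3 of the chain and C8 and C2 of the triple bond, and at them C4-C8 and N3-C2 form, C4-N5 drops to a single bond and C8-C2 becomes a double bond. At the transition state the labelled atoms bear 0.19 e less charge, signs aside, than at the reactant end of the path. Take 100 steps computed alike whose labelled atoms bear over 0.10 e less charge, signs aside, at the transition state: acetonitrile in the conductor-like model lowers the barrier in 31 of them, leaves it about the same in 36 and raises it in 33; this step is among the 33 with the higher barrier; in SMD acetonitrile raises this step's barrier.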